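Three bonds count in `CC[C:2](CC)([CH2:6]C(F)(F)F)[S@:1](C)=[O:9]>>CC[C:2](CC)=[CH:6]C(F)(F)F.C[S:1][OH:9]`: H6-O9 forms, while H6-C6 and C2-S1 break. The step drawn here, read from left to right, is a sulfoxide syn elimination. The starting molecule, `CC[C:2](CC)([CH2:6]C(F)(F)F)[S@:1](C)=[O:9]`, is a sulfoxide with S1 drawn as a stereocentre, and S1 carries a methyl group, O9 and C2. C2 bears two ethyl groups and is bonded to C6. C6 is a methylene carbon that holds H6 and a second hydrogen, and it bears the trifluoromethyl group. The two bonds that break start from neighbouring carbons, one from C2 and one from C6. H6 passes to O9, the oxygen on S1. One molecule gives two products. The first is the alkene `CC[C:2](=[CH:6]C(F)(F)F)CC`, where C6-C2 rises to a double bond, with a trifluoromethyl group and one hydrogen at the C6 end. The second is methanesulfenic acid, `C[S:1][OH:9]`, where the link from S1 to O9 is drawn single, whereas the sulfoxide has it drawn double. Nothing was optimised in a solvent model: the gas-phase geometries are kept, and the energy in such a model is computed on them as they are; every barrier is taken from the reactant at its lowest located minimum; barriers are told in electronic energy, at B3LYP-D3(BJ)/def2-SVP. The barrier of this step is 20.5 kcal/mol in the gas phase, 21.2 kcal/mol in a conductor-like polarizable continuum model of toluene, a shift of +0.7 kcal/mol with the change of medium. Across the 127 steps counted in this class, this change of medium moves the barrier by +1.1 kcal/mol in the median; +0.4 kcal/mol to +1.6 kcal/mol covers eight of ten steps; this step does not belong to those counted and lies within that span. For a further step that belongs to this class, the barrier in the conductor-like model of toluene is estimated as the one in the gas phase plus 1.1 kcal/mol, in most cases within 0.7 kcal/mol, the span's greatest distance from the median; such a margin leaves the continuum model's own error aside; at 0.7 kcal/mol the margin is over half of the median's 1.1 kcal/mol: the rule says which way the barrier shifts rather than how far. With this step's own numbers the rule reads 20.5 kcal/mol plus 1.1 kcal/mol, or 21.6 kcal/mol, while the conductor-like model of toluene gives 21.2 kcal/mol, a distance of 0.4 kcal/mol, inside the margin; without the 1.1 kcal/mol of the rule the gap is 0.7 kcal/mol.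

How often such an estimate holds was counted on some computed cases of the class; for further cases it may hold less often.

B3LYP-D3(BJ)/def2-SVP puts this step's gas-phase barrier too low: on the same geometries ωB97M-V/def2-TZVP gives 31.2 kcal/mol.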